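`C[C:6]([CH:5]=[CH2:3])=[CH2:2].CO/[CH:8]=[CH:7]/[N+](=O)[O-]`

Two new bonds have to be made, C3-C8 and C2-C7, and no bond breaks outright. In the same step C3-C5, C6-C2 and C8-C7 each drop to a single bond, and C5-C6 rises to a double bond. The whole reaction, with its labels, is `C[C:6]([CH:5]=[CH2:3])=[CH2:2].CO/[CH:8]=[CH:7]/[N+](=O)[O-]>>CO[C@@H:8]1[CH2:3][CH:5]=[C:6](C)[CH2:2][C@H:7]1[N+](=O)[O-]`.

The four-carbon partner is isoprene, `C[C:6]([CH:5]=[CH2:3])=[CH2:2]`, the diene of this reaction. Its chain runs C2, C6, C5, C3, with a double bond at each end of that chain. C2 and C3 are methylene ends, each bearing two hydrogens; C5 bears one hydrogen; C6 bears the methyl group and no hydrogen. The one substituent of the diene stands on an inner carbon, directly next to C2 and separated from C3 by C5.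

The two-carbon partner is `CO/[CH:8]=[CH:7]/[N+](=O)[O-]`, an alkene with one hydrogen on each of its carbons. C8 bears a methoxy group, joined through oxygen, and C7 bears a nitro group, joined through nitrogen, which is drawn with a formal positive charge beside a formal negative charge on one of its oxygens. The two groups stand on opposite sides of the double bond, as drawn.

The product is `CO[C@@H:8]1[CH2:3][CH:5]=[C:6](C)[CH2:2][C@H:7]1[N+](=O)[O-]`, a cyclohexene that holds every atom of both partners. Its six-membered ring runs C8, C3, C5, C6, C2, C7 and back to C8. The ring double bond lies between C5 and C6; the methyl group stays on C6, now an alkene carbon, and C5 keeps its one hydrogen. C2 and C3 are ring methylene groups. The methoxy group stays on C8 and the nitro group on C7, neighbouring ring carbons, each drawn as a defined stereocentre with one hydrogen. C2 stands between C7 and C6, while C3 and C5 stand between C8 and C6. At the transition state the reacting atoms form a ring of six atoms, and the arrangement is endo.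

49 reactions that we have computed ourselves make up a card of this reaction's class: each, as drawn, a Diels-Alder reaction, each with a path that joins its two ends; all of them are computed here along the path that puts the dienophile's carbonyl, cyano or nitro group endo (under the diene, towards its two inner carbons) and places the carbon that bears it 1,3 to the diene's substituted carbon on the new ring, and pair a 2-substituted open-chain diene with an (E)-1,2-disubstituted alkene. The level is ωB97M-V/def2-TZVP//B3LYP-D3(BJ)/def2-SVP in the gas phase, the energies are electronic, and a barrier counts from the separated molecules. Eight of ten barriers of the card lie between 15.5 kcal/mol and 25.4 kcal/mol; the median is 19.3 kcal/mol. With each member left out in turn, the median of the others misses its barrier by 3.1 kcal/mol on the mean and comes within two kcal/mol for 37% of them. This reaction's own estimate, made without it, is 19.3 kcal/mol. The calculation gives a barrier of 22.9 kcal/mol. Among the card's barriers this one lies inside the span that holds eight of ten. The estimate is 3.6 kcal/mol too low; this miss is about as large as the card's mean error, 3.1 kcal/mol. At the saddle point, for C3-C8 the card's middle eight tenths run from 2.07 Å to 2.22 Å, the card's estimate is 2.15 Å, the calculated length 2.11 Å; for C2-C7 the card's middle eight tenths run from 2.24 Å to 2.47 Å, the card's estimate is 2.33 Å, the calculated length 2.30 Å. By how far its bonds have changed, this is an early transition state.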